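Question: which bonds differ between the two sides of the step `Cl[C:9]#[N+:8][N-:6]c1ccccc1.N#CC[N:1]=[CH2:3]>>N#CC[N:1]1[C:9](Cl)=[N:8][N:6](c2ccccc2)[CH2:3]1`, and what does the calculation give for it?

The ring of atoms in which the bonds change is made up of N1, C9, N8, N6 and C3: five atoms that belong to two separate molecules on the left side and to one ring on the right. As drawn, from left to right, this step is a 1,3-dipolar cycloaddition of a nitrile imine to an imine.

On the left, `Cl[C:9]#[N+:8][N-:6]c1ccccc1` is an open chain in which C9 is joined to N8 by a triple bond and N8 to N6 by a single bond. N8 bears a formal positive charge and N6 a formal negative charge. A chlorine atom sits on C9, and a phenyl ring sits on N6. Its partner, `[CH2:3]=[N:1]CC#N`, has a double bond between N1 and C3. C3 is a methylene end, and N1 bears a cyanomethyl group.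

On the right stands the single molecule `N#CC[N:1]1[CH2:3][N:6](c2ccccc2)[N:8]=[C:9]1Cl`, drawn with no formal charges. Two bonds are new. C9-N1 forms between the chlorine-bearing carbon and the imine nitrogen. N6-C3 forms between the phenyl-bearing nitrogen and the methylene carbon. No pair of atoms bonded on the left is parted on the right, and what is gone is one bond of each multiple link. The triple bond C9-N8 is drawn as a double bond in the product, and N1-C3 drops to a single bond.

The class is one in which two molecules become one; for both reaction energies the reactant side's energy is taken off the product side's: a difference between the separate, relaxed molecules of the two sides; geometries, harmonic frequencies and energies are all computed at B3LYP-D3(BJ)/def2-SVP in the gas phase; free energies are for ideal gases at 298.15 K, each species at 1 atm. For this step the calculation gives a reaction energy of -65.4 kcal/mol in electronic energy and of -47.3 kcal/mol in free energy: its correction is +18.1 kcal/mol. Two molecules end as one, so free motion has turned into vibration: the entropy term alone comes to +14.4 kcal/mol; the rest of the correction, +3.7 kcal/mol, is zero-point energy and thermal enthalpy. Over all 22,021 computed steps in which two molecules become one, whatever their class, none larger than 28 non-hydrogen atoms, the middle one of the corrections is +18.1 kcal/mol; four in five stay between +16.1 kcal/mol and +19.7 kcal/mol; without a class to go by, the estimate is the electronic reaction energy plus 18.1 kcal/mol, give or take 2.0 kcal/mol. That margin comes from the classes counted, most of them cycloadditions, and does not hold for every class: many steps that join two molecules add only about 15 kcal/mol. Set apart as this class, 49 counted steps show a median correction of +19.2 kcal/mol, with +18.1 kcal/mol to +20.5 kcal/mol for four in five; this step lies at the lower end of that range. To estimate the reaction energy in free energy of a further step of this class, add 19.2 kcal/mol to its electronic reaction energy and allow 1.3 kcal/mol (how far that range reaches from its median); it is the correction's spread that the margin measures: how accurate the reaction energy is at this level is another matter. On this step the rule by the count of molecules gives -47.3 kcal/mol, which is the computed value to the tenth. With the class known, -65.4 kcal/mol plus 19.2 kcal/mol comes to -46.2 kcal/mol, which leaves 1.1 kcal/mol to the computed -47.3 kcal/mol, inside the class's margin of 1.3 kcal/mol; of the two the rule by the count of molecules lands nearer.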